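The forecaster thought of a thermal cycloaddition at first sight of the two structures. I fix the names now. Partner A is `O=[C:9]=[CH:4]Cl`, which bears C4 and C9, and partner B is `[O:5]=[CH:1]c1cc(F)cc(F)c1`, which bears C1 and O5. I read the drawings atom by atom. C4 carries the chlorine and one hydrogen. C9 carries the oxygen of partner A. C1 carries one hydrogen and the aryl ring with its two fluorines. O5 is joined to C1 by a double bond. The product as drawn has a four-membered ring. That ring runs through C9, C4, C1 and O5. Two bonds form: C4-C1 and C9-O5. C4-C9 drops to a single bond. C1-O5 drops to a single bond. I am sure of that much from the drawings alone.

Now the reasoning from the structures. The forecaster reasoned that O5 should act as the nucleophilic end of its carbonyl group and should attack C9. The forecaster expected C9-O5 to be a partially formed bond at the saddle point. The forecaster reasoned that C4-C1 would stay long there, and that this bond would form mostly past the saddle point.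

The height of the climb comes next. Chlorine on C4 should make C9 more electrophilic and should help the attack by O5. The two fluorines should drain density from O5 and should weaken that attack. The forecaster reasoned that the separated charge would go uncompensated with no solvent and no acid present. The forecaster concluded that the deactivated partner B would raise the barrier. The forecaster judged that the two forming bonds would balance each other, and that the transition state would be central.

I leave the forecast there and open the calculation. The level is M06-2X/def2-TZVP//B3LYP-D3(BJ)/def2-SVP in the gas phase and the energies are given in electronic energy, unless something else is named; a barrier is counted from the complex of the two partners. I take the energy of the saddle point before anything else. The calculation gives a barrier of 22.0 kcal/mol in electronic energy above the complex of the two partners at M06-2X/def2-TZVP//B3LYP-D3(BJ)/def2-SVP in the gas phase. The blind forecast of 30.0 kcal/mol for the barrier in electronic energy above the complex of the two partners at M06-2X/def2-TZVP//B3LYP-D3(BJ)/def2-SVP in the gas phase came out 8.0 kcal/mol too high. I go on to the other end of the path. There I find a -28.1 kcal/mol reaction energy in electronic energy between the minima at the two ends of the path at M06-2X/def2-TZVP//B3LYP-D3(BJ)/def2-SVP in the gas phase.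

Next I look at the frontier orbitals of the two partners. The gap from the HOMO of partner A to the LUMO of partner B at B3LYP-D3(BJ)/def2-SVP, 4.2 eV, is smaller than the gap from the HOMO of partner B to the LUMO of partner A at B3LYP-D3(BJ)/def2-SVP, 5.3 eV.

Now I turn to the geometry of the saddle point. The optimised structure has a single imaginary frequency of 248i cm-1. I look at what moves in that mode. Of the stretching of the two forming bonds in the imaginary mode, C4-C1 makes up 14%. I start with the carbon-carbon contact. The saddle point has a C4-C1 distance of 2.58 Å at the transition state. The forecast of 2.25 Å for C4-C1 came out 0.33 Å too short. I move to the contact between carbon and oxygen. Here the structure has a C9-O5 distance of 1.65 Å. The forecast of 1.85 Å for C9-O5 came out 0.20 Å too long. For scale, I set beside them a C4-C1 distance of 1.55 Å at the product end of the path and a C9-O5 distance of 1.37 Å.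

Lengths alone leave me short of a measure of progress, so I need electrons too. The bond orders are of Wiberg's kind, in the IAO basis and the charges are IAO charges, at B3LYP-D3(BJ)/def2-SVP. I begin with the charge between the partners. Partner A has taken up 0.11 e of charge at the transition state, and partner B has given up 0.11 e of charge at the transition state. I check one atom at both points of the path. O5 carries -0.39 e on O5 at the reactant end of the path and -0.31 e on O5 at the transition state.

Then I ask how far each bond has come. The saddle point has a C4-C1 bond order of 0.20 and a C9-O5 bond order of 0.55. The two drawn double bonds show a C4-C9 bond order of 1.37 and a C1-O5 bond order of 1.41. C4-C1 has covered 21% of the way to its product bond order, and C9-O5 has covered 51% of the way to its product bond order. On average the two forming bonds stand at 36% of their change in bond order. The blind forecast that the transition state would be central does not hold: the saddle point is early.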